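`C[C:5](Cl)=[C:1]=O.CC(C)[CH:3]=[C:8]=O`

Which bonds have to be made here, and which double bonds have to give way? Keep your eye on C5, C1, C3 and C8 in the reaction as drawn: `C[C:5](Cl)=[C:1]=O.CC(C)[CH:3]=[C:8]=O>>CC(C)[C@@H:3]1[C:1](=O)[C@@:5](C)(Cl)[C:8]1=O`. As drawn, from left to right, this step is a [2+2] cycloaddition of two ketenes to a cyclobutane-1,3-dione.

What is the left-hand molecule? It is a ketene: C1 carries two double bonds, one to its oxygen and one to C5. C5 bears a methyl group and a chlorine atom, and it has no hydrogen. And the right-hand molecule? It is a ketene as well: C8 carries a double bond to its oxygen and a double bond to C3. C3 bears one hydrogen and an isopropyl group. Neither molecule carries a formal charge.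

Now the changes. Which bonds form? Two of them, C5-C8 and C1-C3. Look closely at that pairing. The end of the left-hand ketene that carries methyl and chlorine, C5, bonds to the carbonyl carbon of the right-hand ketene, C8. The carbonyl carbon of the left-hand ketene, C1, bonds to the end of the right-hand ketene that carries hydrogen and isopropyl, C3. What becomes of the old double bonds between carbons? C5-C1 drops to a single bond, and C3-C8 drops to a single bond. No bond breaks as drawn, and no atom leaves.

What is new in the product? A four-membered carbon ring, running C3, C1, C5, C8. Its two carbonyl carbons, C1 and C8, stand opposite each other, with C5 and C3 between them. C5 now bears methyl and chlorine beside its two ring bonds, and C3 bears hydrogen and isopropyl beside its two. The product is drawn with a defined configuration at both C3 and C5.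

Both barriers count from the separated molecules, at B3LYP-D3(BJ)/def2-SVP, with geometries and harmonic frequencies of that level, as ideal gases at 298.15 K and 1 atm each; in this class two molecules meet at the saddle point. Added here are the changes in zero-point energy and thermal enthalpy and the entropy term, which is minus the temperature times the change in entropy. A correction of +12.9 kcal/mol leads from 14.1 kcal/mol in electronic energy to 27.0 kcal/mol in free energy. The entropy term alone comes to +12.6 kcal/mol: at the saddle point two molecules move as one unit, and free motion has turned into vibration. 99 reactions of the class are counted: their median correction is +13.8 kcal/mol, and four of five run from +12.9 kcal/mol to +14.7 kcal/mol; here it lies at the lower end of that range. A margin of 0.9 kcal/mol around the electronic barrier plus 13.8 kcal/mol took in at least four in five of these reactions: keep it for a further reaction. Here: 14.1 kcal/mol plus 13.8 kcal/mol makes 27.9 kcal/mol, against 27.0 kcal/mol computed: 0.9 kcal/mol apart, inside the margin.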